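Student: When people quote the barrier of this step, which number do they mean?

Tutor: Start with the structures. The molecule `C[c:4]1[n:11][n:10][cH:9][n:8][n:2]1` is a six-membered ring of two carbons and four nitrogens. A methyl group sits on C4, whose ring neighbours are N2 and N11. C9 carries a hydrogen, and its ring neighbours are N8 and N10. The alkene `c1ccc(C[CH:6]=[CH2:7])cc1` has a benzyl group on C6, and C7 is a methylene end. Written as one step, the change is `C[c:4]1[n:11][n:10][cH:9][n:8][n:2]1.c1ccc(C[CH:6]=[CH2:7])cc1>>C[C@:4]12[N:11]=[N:10][C@H:9]([N:8]=[N:2]1)[CH2:7][C@H:6]2Cc1ccccc1`. Reading the two sides, two bonds form: C4-C6 and C9-C7. C6-C7 drops to a single bond, and N2-N8 and N11-N10 each rise to a double bond.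

The step drawn here, read from left to right, is a Diels-Alder reaction of an azine with an alkene or allene.

Now your question. How high does the saddle point stand above the starting molecules? What happens to that figure when the kind of energy changes, and what happens when the method changes on the same geometries? One saddle point can carry several correct numbers, depending on what is counted, so we need a reference point. The level is ωB97M-V/def2-TZVP//B3LYP-D3(BJ)/def2-SVP in the gas phase, the energies are given in electronic energy and a barrier is counted from the separated molecules, unless something else is named. The calculation finds a 13.7 kcal/mol barrier in electronic energy above the separated molecules at ωB97M-V/def2-TZVP//B3LYP-D3(BJ)/def2-SVP in the gas phase.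

Let us walk from one kind of energy to the next, beginning from that bare electronic energy. Zero-point energy is the energy of vibration that a molecule retains in its lowest vibrational state. With that term included, the step has a 15.7 kcal/mol barrier in electronic energy with zero-point energy above the separated molecules at ωB97M-V/def2-TZVP//B3LYP-D3(BJ)/def2-SVP in the gas phase. Enthalpy is the next kind, and for it the step shows a 14.8 kcal/mol barrier in enthalpy above the separated molecules at ωB97M-V/def2-TZVP//B3LYP-D3(BJ)/def2-SVP in the gas phase. Free energy comes after that, with a 30.3 kcal/mol barrier in free energy (harmonic, 1 atm) above the separated molecules at ωB97M-V/def2-TZVP//B3LYP-D3(BJ)/def2-SVP in the gas phase for the step. The treatment of low modes is the next thing to vary, and there the step has a 30.5 kcal/mol barrier in free energy (low modes after Grimme, 1 atm) above the separated molecules at ωB97M-V/def2-TZVP//B3LYP-D3(BJ)/def2-SVP in the gas phase. Last comes the standard state, which brings a 28.4 kcal/mol barrier in free energy (harmonic, 1 M) above the separated molecules at ωB97M-V/def2-TZVP//B3LYP-D3(BJ)/def2-SVP in the gas phase. Its counterpart with the Grimme treatment of low modes is a 28.6 kcal/mol barrier in free energy (low modes after Grimme, 1 M) above the separated molecules at ωB97M-V/def2-TZVP//B3LYP-D3(BJ)/def2-SVP in the gas phase.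

Now hold the geometries and change the method. On the geometries optimised at B3LYP-D3(BJ)/def2-SVP, the saddle point's and those of the minima on both sides, the barrier in electronic energy above the separated molecules in the gas phase comes to 9.5 kcal/mol at B3LYP-D3(BJ)/def2-SVP, 12.7 kcal/mol at B3LYP-D3(BJ)/def2-TZVP, 10.6 kcal/mol at M06-2X/6-311+G(d,p), 8.8 kcal/mol at PBE0-D3(BJ)/def2-TZVP and 13.7 kcal/mol at ωB97M-V/def2-TZVP. Against the geometry's own level, going from B3LYP-D3(BJ)/def2-SVP to B3LYP-D3(BJ)/def2-TZVP//B3LYP-D3(BJ)/def2-SVP, in electronic energy in the gas phase, raises the barrier, counted from the separated molecules, by 3.2 kcal/mol. In the same comparison, going from B3LYP-D3(BJ)/def2-SVP to M06-2X/6-311+G(d,p)//B3LYP-D3(BJ)/def2-SVP, in electronic energy in the gas phase, raises the barrier, counted from the separated molecules, by 1.1 kcal/mol. For the remaining functional, going from B3LYP-D3(BJ)/def2-SVP to PBE0-D3(BJ)/def2-TZVP//B3LYP-D3(BJ)/def2-SVP, in electronic energy in the gas phase, moves the barrier, counted from the separated molecules, by 0.7 kcal/mol: the two values count as about the same.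

Where does the step lead? The step shows a reaction energy that comes to -16.7 kcal/mol in electronic energy between the minima at the two ends of the path at B3LYP-D3(BJ)/def2-SVP in the gas phase. The step ends with a reaction energy that comes to -22.0 kcal/mol in electronic energy between the minima at the two ends of the path at ωB97M-V/def2-TZVP//B3LYP-D3(BJ)/def2-SVP in the gas phase.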